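Look at what sits on and next to the reacting carbons in this drawing: `C[C@:4]1([CH:2]=O)[CH:6]=[CH:9][CH:5]=[C:7]1c1ccc(Cl)cc1>>C[C:4]1=[C:7](c2ccc(Cl)cc2)[CH:5]=[CH:9][C@@H:6]1[CH:2]=O`. As drawn, from left to right, this step is a [1,5]-sigmatropic shift of an acyl group around a cyclopentadiene ring.

The reactant has a ring of five carbons: C4, C6, C9, C5 and C7. C4 is the one saturated ring carbon, and it bears no hydrogen. Beyond its two ring bonds, to C6 and C7, it carries a methyl group and a formyl group whose carbon is C2. With four different groups on it, C4 is a stereocentre, and the drawing gives it one definite configuration. On one side of C4 stands C6, which bears one hydrogen and is double-bonded to C9. On the other side stands C7, which carries the para-chlorophenyl group and is double-bonded to C5. C9 and C5 each bear one hydrogen, and a single bond joins them, which completes the diene of the ring. The formyl group keeps its hydrogen and its oxygen on C2 on both sides of the arrow.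

C2-C6 forms and C2-C4 breaks, so the formyl carbon changes its ring partner to the neighbouring carbon on the side away from the aryl-bearing C7. Around the ring, C4-C7 rises to a double bond and C9-C5 rises to a double bond. C6-C9 drops to a single bond, and C5-C7 drops to a single bond.

New in the product is the saturated stereocentre at C6, which bears its hydrogen and the formyl group, while C4 now bears the methyl group as its one substituent.

Counted from the reactant at its lowest located minimum; in this class one molecule passes through the saddle point; all at B3LYP-D3(BJ)/def2-SVP in the gas phase, the geometries and harmonic frequencies too. Vibrations keep half a quantum each even at absolute zero: the zero-point energy; its change on the way to the saddle point goes into the barrier. This reaction's barrier: 15.3 kcal/mol in electronic energy, 14.3 kcal/mol with zero-point energy; the correction is -1.0 kcal/mol. Over 145 counted reactions of the class: a median of -1.0 kcal/mol, -1.5 kcal/mol to -0.8 kcal/mol for four in five. Among these reactions a correction of -1.0 kcal/mol brought the electronic barrier to the one with zero-point energy, within a margin of 0.5 kcal/mol, in at least four cases in five. For this reaction the median correction gives 14.3 kcal/mol, the computed barrier 14.3 kcal/mol: a gap of 0.0 kcal/mol, inside the margin.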